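Question: in the step `C[BH-:4](C)[N+:7](c1cccc(F)c1)=[CH2:2]>>C[B:4](C)[N:7](c1cccc(F)c1)[CH3:2]`, which bonds are made and broken, what stands at the reacting atoms on each side, and where does this step stand in its class? The bond to be made is H4-C2, and the bond to be broken is B4-H4. The step drawn here, read from left to right, is a hydride shift from boron to carbon in the Lewis adduct of a borane and an imine. The step starts from the Lewis adduct of the borane and the imine, and the B-N bond stays; the saddle point and the path are computed here for that adduct alone, in the gas phase. The reactant is one molecule with two formal charges, negative on B4 and positive on N7. B4 is four-coordinate: it carries two methyl groups, H4 and N7. N7 carries B4, a fluorophenyl ring with the fluorine meta to N7, and a double bond to C2. C2 is a methylene end with two hydrogens of its own. The product is a neutral aminoborane with no formal charge on any atom. B4 is three-coordinate there, bonded to its two methyl groups and N7. C2-N7 drops to a single bond. C2 is now a methyl group on N7, and H4 is one of its three hydrogens. N7 is a neutral nitrogen with three partners: B4, C2 and the aryl ring. The energies are electronic, in the gas phase; by reaction energy is meant the difference between the reactant and the product, each at its lowest located minimum; both levels are run on one set of geometries, from B3LYP-D3(BJ)/def2-SVP. From B3LYP-D3(BJ)/def2-SVP to B3LYP-D3(BJ)/def2-TZVP this step's reaction energy goes from -38.0 kcal/mol to -36.7 kcal/mol; the shift is +1.3 kcal/mol. For this class (90 counted steps), the shift has its median at +1.3 kcal/mol; +0.9 kcal/mol to +1.6 kcal/mol holds eight of ten; among those counted, this step lies inside that span. Given a further step of the class, the estimate of the reaction energy at B3LYP-D3(BJ)/def2-TZVP is the value at B3LYP-D3(BJ)/def2-SVP plus 1.3 kcal/mol, give or take 0.4 kcal/mol, as far as that span reaches from the median; the margin tells how well the one level can stand in for the other in this class, not how accurate either is. On this step -38.0 kcal/mol plus 1.3 kcal/mol gives -36.7 kcal/mol, which is the value computed at B3LYP-D3(BJ)/def2-TZVP to the tenth.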